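What stands on each side of the step `C[CH2:4][C@H:7](CC(F)F)[N+:3](C)(C)[O-:9]>>C/[CH:4]=[CH:7]/CC(F)F.C[N:3](C)[OH:9]`, and which bonds change in it?

The step drawn here, read from left to right, is a Cope elimination.

The bonds to be made and broken are these: H4-O9 forms, while H4-C4 and C7-N3 break. In the same step, C4-C7 rises to a double bond. The left side is one molecule, an amine oxide. Its nitrogen, N3, carries a formal positive charge and is bonded to two methyl groups, to C7 and to O9, and O9 carries a formal negative charge. C7 is a stereocentre, bearing one hydrogen and a difluoroethyl group, a methylene joined to a carbon with two fluorines. Its neighbour C4 bears a methyl group, H4 and one further hydrogen. H4 passes from C4 to O9. The right side holds two neutral molecules. One is an alkene with a chain of five carbons and its double bond between C4 and C7. There, C4 bears the methyl group and one hydrogen, C7 bears the difluoroethyl group and one hydrogen, and the two groups are drawn trans. The other molecule is dimethylhydroxylamine, in which N3 is bonded to two methyl groups and to O9, O9 bears the former H4, and neither atom carries a formal charge.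

The energies are electronic, in the gas phase; reaction energies are differences between the separate, relaxed molecules of the two sides; one set of geometries, optimised at B3LYP-D3(BJ)/def2-SVP, serves both levels. The reaction energy of this step is -5.0 kcal/mol at B3LYP/def2-SVP, 4.7 kcal/mol at B3LYP-D3(BJ)/def2-SVP; that is a shift of +9.7 kcal/mol; so the reaction energy changes sign with the level. Over 81 counted steps of this class, the same change of level shifts the reaction energy by +8.3 kcal/mol in the median, by +6.8 kcal/mol to +10.5 kcal/mol in eight of ten; this step, one of those counted, lies inside that span. For a further step in this class, add 8.3 kcal/mol to its reaction energy at B3LYP/def2-SVP to estimate the one at B3LYP-D3(BJ)/def2-SVP, allowing 2.2 kcal/mol, that span's farthest reach from its median; such a margin covers the move from one level to the other and says nothing of the error left at the second. On this step: -5.0 kcal/mol plus 8.3 kcal/mol gives 3.3 kcal/mol, against 4.7 kcal/mol at B3LYP-D3(BJ)/def2-SVP, a gap of 1.4 kcal/mol, inside the margin; taken over unchanged, the value at B3LYP/def2-SVP would lie 9.7 kcal/mol from the one at B3LYP-D3(BJ)/def2-SVP.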